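At the reactant end of the path, before any bond has started to change, there is one neutral molecule, and the reaction as drawn takes it to two: `CC(=O)Oc1ccc(-[c:9]2[n:2][s:4][c:6](=O)[o:3]2)s1>>CC(=O)Oc1ccc([C:9]#[N+:2][S-:4])s1.O=[C:6]=[O:3]`.

The step drawn here, read from left to right, is a loss of carbon dioxide from a 1,3,4-oxathiazol-2-one to a nitrile sulfide.

What is the starting molecule? It is `CC(=O)Oc1ccc(-[c:9]2[n:2][s:4][c:6](=O)[o:3]2)s1`, and it holds two rings joined by a single bond. One is a thiophene. The other has five ring atoms, which run C9, N2, S4, C6, O3, with O3 bonded back to C9.

What sits on the reacting atoms? C9 bears the thiophene, attached through a ring carbon next to the thiophene sulfur. The second carbon next to that sulfur carries an acetoxy group, bonded through its ester oxygen. This group stands at the far end of the thiophene from C9, and it is no part of the five-membered ring. C6 carries a carbonyl oxygen outside the ring, so C6 is bonded to S4 and to two oxygens. N2, S4 and O3 carry nothing beyond their ring neighbours.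

Which bonds go? Two bonds break: C9-O3 breaks, and S4-C6 breaks. No new bond forms between atoms that were apart. The two cuts divide the ring into two fragments. One holds C6 with its two oxygens. The other holds C9, N2 and S4, still attached to the thiophene.

What do the fragments become? The first leaves as carbon dioxide, `O=[C:6]=[O:3]`. C6-O3 rises to a double bond there, and C6 stands between two doubly bonded oxygens. The second is `CC(=O)Oc1ccc([C:9]#[N+:2][S-:4])s1`. C9 and N2 are drawn there with a triple bond between them, and the nitrogen-sulfur bond stays in place. N2 now carries a positive formal charge and S4 a negative one, while the reactant as drawn has no formal charges. The thiophene and the acetoxy group are drawn alike on both sides of the reaction.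

Energies are electronic, at B3LYP-D3(BJ)/def2-SVP in the gas phase, counted from the minimum at the reactant end of the path; how far a bond has come means the share made of its change in Wiberg bond order between the path's two ends. The step has a barrier of 33.3 kcal/mol and a reaction energy of +7.7 kcal/mol. At the saddle point C9-O3 measures 2.05 Å (bond order 0.27) and S4-C6 measures 2.18 Å (bond order 0.54).

There the two breaking bonds have come 61% of their way on the mean; in its class, 237 steps computed alike, the median is 62% and eight of ten lie between 61% and 63%: this step lies at the lower edge of that span, within a point of its end. Halved at the median of their reaction energies, +8.3 kcal/mol, these steps show a median of 62% at the saddle points of the less uphill half and of 62% in the other half: within a point of each other: in this class the two halves do not part; this step is of the less uphill half. The 167 classes computed alike, cut in three by their median reaction energies: in the most downhill third (-107.9 kcal/mol to -35.0 kcal/mol) the classes' saddle points lie at a median of 26%, in the middle third at 39%, in the third at the uphill end (-7.8 kcal/mol to +38.4 kcal/mol) at 51%; this step's class, at +8.3 kcal/mol, is of the last third; for related steps textbooks know this direction, the more downhill the earlier the saddle point, as the Hammond postulate. Of every 100 steps of this step's class 100 have the bond in C9-O3's place further along at the saddle point, 0 the one in S4-C6's place, and in 0 the two are level or no call can be made; in this step C9-O3 is the further along. In this step's class the bonds have come within one point of the class's median in eight of ten or more of the steps: so much to allow for on a next step of the class. On the same geometries the more reliable ωB97M-V/def2-TZVP gives this step a barrier of 41.2 kcal/mol and a reaction energy of +17.6 kcal/mol. At ωB97M-V/def2-TZVP the median reaction energy for this step's class would be about +17 kcal/mol in place of +8.3 kcal/mol.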